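Bonds to make and break in `CS(=O)(=O)[N:7]=[N+:2]=[N-:8].N#CC[CH:5]=[CH2:4]>>CS(=O)(=O)[N:7]1[N:2]=[N:8][CH2:4][C@H:5]1CC#N`: N7-C5 forms, N8-C4 forms, and in the drawing no bond breaks outright. C5-C4 drops to a single bond, and N7-N2 drops to a single bond. N7 is the azide nitrogen carrying the sulfonyl group, N8 is the terminal azide nitrogen, and N2 stands between them. C4 is the methylene end of the alkene, and C5 carries the cyanomethyl chain. Closing both new bonds gives a five-membered ring of N7, N2, N8, C4 and C5, with the sulfonyl group on a ring nitrogen and the cyanomethyl chain on a ring carbon.

The step drawn here, read from left to right, is a 1,3-dipolar cycloaddition of an azide to an alkene.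

Note to self on the setup: the saddle point and the minima on both sides were optimised at B3LYP-D3(BJ)/def2-SVP, and every other level is a single point on those structures. Two questions to keep open. How high is the barrier at each level? And how far does each number differ from the one at the geometry's own level?

Unless something else is named, an energy here is an electronic energy at B3LYP-D3(BJ)/def2-SVP in the gas phase and a barrier is counted from the separated molecules. The reference calculation has a barrier that comes to 11.7 kcal/mol in electronic energy above the separated molecules at B3LYP-D3(BJ)/def2-SVP in the gas phase. The next single point brings a barrier that comes to 22.1 kcal/mol in electronic energy above the separated molecules at M06-2X/def2-TZVP//B3LYP-D3(BJ)/def2-SVP in the gas phase. Then comes a barrier that comes to 16.6 kcal/mol in electronic energy above the separated molecules at ωB97X-D/def2-SVP//B3LYP-D3(BJ)/def2-SVP in the gas phase. The last single point has a barrier that comes to 21.6 kcal/mol in electronic energy above the separated molecules at ωB97X-D/def2-TZVP//B3LYP-D3(BJ)/def2-SVP in the gas phase.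

Now the product side, taken in the same sequence. The reference calculation has a -29.7 kcal/mol reaction energy in electronic energy between the separate, relaxed molecules of the two sides at B3LYP-D3(BJ)/def2-SVP in the gas phase. The next entry is a -27.8 kcal/mol reaction energy in electronic energy between the separate, relaxed molecules of the two sides at M06-2X/def2-TZVP//B3LYP-D3(BJ)/def2-SVP in the gas phase. After that comes a -35.8 kcal/mol reaction energy in electronic energy between the separate, relaxed molecules of the two sides at ωB97X-D/def2-SVP//B3LYP-D3(BJ)/def2-SVP in the gas phase. The sequence closes with a -28.1 kcal/mol reaction energy in electronic energy between the separate, relaxed molecules of the two sides at ωB97X-D/def2-TZVP//B3LYP-D3(BJ)/def2-SVP in the gas phase.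

Back to the saddle point for the second question, one level at a time. Taking the first single point, with B3LYP-D3(BJ)/def2-SVP as the reference, M06-2X/def2-TZVP//B3LYP-D3(BJ)/def2-SVP gives a barrier, counted from the separated molecules, that is 10.4 kcal/mol higher, in electronic energy in the gas phase. For the next one, with B3LYP-D3(BJ)/def2-SVP as the reference, ωB97X-D/def2-SVP//B3LYP-D3(BJ)/def2-SVP gives a barrier, counted from the separated molecules, that is 4.9 kcal/mol higher, in electronic energy in the gas phase. And for the last, with B3LYP-D3(BJ)/def2-SVP as the reference, ωB97X-D/def2-TZVP//B3LYP-D3(BJ)/def2-SVP gives a barrier, counted from the separated molecules, that is 9.9 kcal/mol higher, in electronic energy in the gas phase.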